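I start with what is drawn. The reactant is `CCC/[CH:7]=[CH:6]/[O:9][CH2:3]/[CH:2]=[CH:4]\C`. O9 sits between two carbon fragments. On one side it is bonded to C6, and C6 is doubly bonded to C7. C7 carries a propyl chain. On the other side O9 is bonded to the methylene carbon C3. C3 is joined to C2, and C2 is doubly bonded to C4. C4 carries a methyl group. The product is `CCC[C@@H:7]([C@H:4](C)[CH:2]=[CH2:3])[CH:6]=[O:9]`. It holds an aldehyde at C6 and a terminal alkene at C3.

Now the bonds. C7-C4 forms. O9-C3 breaks. C6-O9 rises to a double bond, and so does C3-C2. C7-C6 drops to a single bond, and C2-C4 does the same. I count the reacting atoms: C7, C6, O9, C3, C2, C4. That is a ring of six at the transition state, and its shape is a boat.

What would one expect from this alone? The forecaster reasoned that the bond changes are coupled through the cyclic array, so it expected a single transition state with both events in progress. The forecaster judged the carbon-oxygen bond to be the weaker of the pair, and it expected that bond to be stretched while the new carbon-carbon bond would still be long. The forecaster reasoned that the new carbonyl group should release energy, and it concluded that the transition state would be early. The forecaster thought a boat would cost something over a chair, and it guessed the barrier on that basis.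

I need conventions before I walk the path. For the energies, barriers are counted from the minimum at the reactant end of the path; unless something else is named they are given in electronic energy, in the gas phase, at B3LYP-D3(BJ)/def2-SVP. For the bonding, the charges are IAO charges and the bond orders are of Wiberg's kind, in the IAO basis.

I begin at the reactant end and look at the two ends that must meet, and at the ether bond. 3% into the stretch of the path in which the bonds change, the electronic energy at B3LYP-D3(BJ)/def2-SVP in the gas phase stands at 18.1 kcal/mol above the minimum at the reactant end of the path; C7-C4 is 2.77 Å long (bond order 0.02), O9-C3 is 1.54 Å long (0.84).

Next question: where does the top lie? The transition state comes at 39% of the stretch of the path in which the bonds change. At that top, at the transition state, O9-C3 is further along than C7-C4.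

How high is it? The path's own summit corresponds to a barrier in electronic energy above the minimum at the reactant end of the path at B3LYP-D3(BJ)/def2-SVP in the gas phase that comes to 31.1 kcal/mol. A single-point energy on the same geometries yields a barrier in electronic energy above the minimum at the reactant end of the path at ωB97M-V/def2-TZVP//B3LYP-D3(BJ)/def2-SVP in the gas phase that comes to 37.5 kcal/mol. On the height, the blind forecast of 32.0 kcal/mol for the barrier in electronic energy above the minimum at the reactant end of the path at B3LYP-D3(BJ)/def2-SVP in the gas phase was 0.9 kcal/mol too high, which counts as a hit.

I step past the summit and look at the same two bonds again. 48% into the stretch of the path in which the bonds change, the electronic energy at B3LYP-D3(BJ)/def2-SVP in the gas phase stands at 30.2 kcal/mol above the minimum at the reactant end of the path; C7-C4 is 2.39 Å long (bond order 0.36), O9-C3 is 2.13 Å long (0.25).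

Now I want the midpoint of each bond's change. O9-C3 reaches half of its change at 31% of the stretch of the path in which the bonds change. C7-C4 reaches half of its change at 58% of that stretch.

Turning to the sequence: the blind forecast that O9-C3 would change before C7-C4 along the path holds: along the path O9-C3 changes before C7-C4.

As for the place of the summit, the forecast that the transition state would be early does not hold: judged by how far the bond changes have come, the transition state is central.

The forecast that the path would run in one stage holds: the path has a single stage.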